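The bonds to make and break can be read straight from `COC(=O)c1ccc(-c2ccc[c:6]([N:3]=[N+:5]=[N-:4])[n:1]2)cc1>>COC(=O)c1ccc(-c2ccc[c:6]3[n:3][n:5][n:4][n:1]23)cc1`: N1-N4 has to be made, and no bond has to break outright. Everything else is a reshuffle of bond order along the azide chain. On the left stands a pyridine ring with a substituent on each carbon next to the ring nitrogen N1. C6 carries the azide, a chain of three nitrogens drawn as N3, N5 and N4. The other carbon next to N1 carries a benzene ring with a methyl ester para to the pyridine. As drawn, N5 has a formal plus charge and N4 a formal minus charge. N4 is bonded to N5 alone, N3 is the nitrogen tied to C6, and N1 has just its two ring neighbours.

Now follow the chain. C6 is bonded to N1 and the azide hangs on C6, so N1, C6, N3, N5 and N4 make a loop with one link open. Joining N4 to N1 closes a ring of five atoms, four nitrogens and one carbon, and this new ring shares C6 and N1 with the six-membered ring. N1 ends up with three ring bonds: to C6, to N4 and to the carbon that bears the benzene ring. The formal charges of the azide are gone from the product as drawn. Reactant and product are isomers: no atom comes or goes, and no second reagent enters. The methyl ester and the benzene ring stand the same on both sides. That leaves one plain question for a chemist holding this azide: how high is the pass between the open chain and the closed ring?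

Each number in a solvent rests on single points at the gas-phase geometries, in electronic energy at B3LYP-D3(BJ)/def2-SVP, and is set against the gas phase; the barrier is counted from the minimum at the reactant end of the path; up to 0.5 kcal/mol counts as about the same. For this ring closure the calculation finds a barrier of 20.9 kcal/mol in the gas phase. For acetonitrile, the conductor-like model lowers the barrier by 1.3 kcal/mol; SMD lowers it by 2.0 kcal/mol. For toluene, the conductor-like model lowers the barrier by 0.6 kcal/mol; SMD lowers it by 1.2 kcal/mol. Acetonitrile leaves the barrier 0.7 kcal/mol below where toluene leaves it, both in the conductor-like model. C6 is the one carbon among the labelled atoms, and it stays in the pyridine ring as drawn. By charge is meant the IAO charge. The labelled atoms are the ring nitrogen N1, the ring carbon C6 and the azide nitrogens N3, N5 and N4; at them N1-N4 forms, C6-N3 gains double-bond character and N5-N4 loses double-bond character. The labelled atoms bear 0.36 e less charge, whatever its sign, at the transition state than at the reactant end of the path. Take 100 steps computed alike whose labelled atoms bear over 0.10 e less charge, signs aside, at the transition state: acetonitrile in the conductor-like model lowers the barrier in 31 of them, leaves it about the same in 35 and raises it in 34; this step is among the 31 with the lower barrier; in SMD acetonitrile lowers this step's barrier.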